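The same two molecules, the azomethine ylide `CC/[CH:4]=[N+:9](\C)[CH2-:6]` and the terminal alkyne `CC[C:1]#[CH:5]`, can combine in two ways, and the paths differ in which end of the one meets which end of the other. In the ylide, C4 carries an ethyl group and a hydrogen and is drawn double-bonded to the positively charged N9, while C6 is the negatively charged methylene end. In the alkyne, C1 carries the ethyl group and C5 carries a hydrogen. The substituted carbon at unsubstituted carbon path is drawn as `CC/[CH:4]=[N+:9](\C)[CH2-:6].CC[C:1]#[CH:5]>>CC[C@@H:4]1[N:9](C)[CH2:6][C:1](CC)=[CH:5]1`. Here C4-C5 and C6-C1 form, joining the ethyl-bearing C4 to the terminal C5. The substituted carbon at substituted carbon path is drawn as `CC/[CH:4]=[N+:9](\C)[CH2-:6].CC[C:1]#[CH:5]>>CC[C@@H:4]1[N:9](C)[CH2:6][CH:5]=[C:1]1CC`. Here C4-C1 and C6-C5 form, joining the two ethyl-bearing carbons. Each path closes a five-membered ring that contains N9. C1 is bonded to C6 in `CC[C:1]1=[CH:5][C@H:4](CC)[N:9](C)[CH2:6]1` and to C4 in `CC[C:1]1=[CH:5][CH2:6][N:9](C)[C@H:4]1CC`. On both paths C4-N9 drops to a single bond, and the triple bond of the alkyne ends as a double bond.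

Three questions stand open. How far have the new bonds come at each transition state? Does one new bond run ahead of its partner? How high is each barrier?

By bond order is meant the Wiberg bond order in the IAO basis, at B3LYP-D3(BJ)/def2-SVP. On each path the calculation locates a saddle point whose reacting atoms form a ring of five atoms. One optimised structure has 2.55 Å for C4-C5 and 2.58 Å for C6-C1 at the transition state of the substituted carbon at unsubstituted carbon path. In bond order, C4-C5 stands at 15% of its change in bond order, and C6-C1 stands at 15% of its change in bond order. The rival saddle point has 2.59 Å for C4-C1 and 2.55 Å for C6-C5 at the transition state of the substituted carbon at substituted carbon path. In bond order, C4-C1 stands at 15% of its change in bond order, and C6-C5 stands at 16% of its change in bond order.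

With both geometries in hand, the energies come next. What follows is electronic energy at ωB97M-V/def2-TZVP on geometries from B3LYP-D3(BJ)/def2-SVP in the gas phase, with each barrier counted from the separated molecules, wherever nothing else is named. How high are the two barriers? The barrier in electronic energy above the separated molecules at ωB97M-V/def2-TZVP//B3LYP-D3(BJ)/def2-SVP in the gas phase on the substituted carbon at unsubstituted carbon path, -1.2 kcal/mol, and that on the substituted carbon at substituted carbon path, -1.2 kcal/mol, are about the same. What gap separates them? The barrier in electronic energy above the separated molecules at ωB97M-V/def2-TZVP//B3LYP-D3(BJ)/def2-SVP in the gas phase of the substituted carbon at substituted carbon path and that of the substituted carbon at unsubstituted carbon path lie 0.0 kcal/mol apart, which counts as about the same. As for a verdict, the substituted carbon at unsubstituted carbon path and the substituted carbon at substituted carbon path lie too close to name a winner.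

What, then, can be said of each transition state on its own? Which new bond has come further on each path? At the transition state of the substituted carbon at unsubstituted carbon path, C4-C5 and C6-C1 are about equally far along. At the transition state of the substituted carbon at substituted carbon path, C6-C5 and C4-C1 are about equally far along. Distances offer a second view of that saddle point: C6-C5 at the transition state of the substituted carbon at substituted carbon path, 2.55 Å, is shorter than C4-C1, 2.59 Å. And where along the reaction do the saddle points stand? The transition state is early in both paths.

The two ring products remain to be compared. The calculation arrives at a reaction energy on the substituted carbon at unsubstituted carbon path of -92.1 kcal/mol in electronic energy between the separate, relaxed molecules of the two sides at ωB97M-V/def2-TZVP//B3LYP-D3(BJ)/def2-SVP in the gas phase. Beside it stands a reaction energy on the substituted carbon at substituted carbon path of -91.1 kcal/mol in electronic energy between the separate, relaxed molecules of the two sides at ωB97M-V/def2-TZVP//B3LYP-D3(BJ)/def2-SVP in the gas phase. One last question is how the barriers look with the method used for the geometries: the barrier in electronic energy above the separated molecules at B3LYP-D3(BJ)/def2-SVP in the gas phase on the substituted carbon at unsubstituted carbon path, -3.2 kcal/mol, and that on the substituted carbon at substituted carbon path, -3.2 kcal/mol, are about the same.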